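Where on its path does the saddle point of this step lie, and how does that place stand among the steps of its class?

The bonds at stake are read off the labelled reaction `CC(=O)[N-:3][N+:8](C)=[CH2:2].COC(=O)[CH:6]=[CH2:4]>>COC(=O)[C@@H:6]1[N:3](C(C)=O)[N:8](C)[CH2:2][CH2:4]1`: C2-C4 and N3-C6 form, C2-N8 drops to a single bond, and C4-C6 drops to a single bond. Two new bonds form, and no bond breaks outright. The two starting molecules are `C=[N+](C)[N-]C(C)=O` and `C=CC(=O)OC`, and the product is `COC(=O)[C@H]1CCN(C)N1C(C)=O`. The step drawn here, read from left to right, is a 1,3-dipolar cycloaddition of an azomethine imine to an alkene.

The azomethine imine supplies a chain of three atoms: C2, N8 and N3. C2 is a methylene end, joined by a double bond to N8. N8 carries a methyl group and a formal positive charge, and a single bond links it to N3. N3 carries a formal negative charge and an acetyl group, attached through the acetyl carbonyl carbon.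

The alkene, methyl acrylate, supplies two atoms, C4 and C6, joined by the double bond. C4 is a methylene end with two hydrogens. C6 has one hydrogen and the methyl ester group, attached through the ester carbonyl carbon.

The ends of the chain meet the ends of the double bond: C2 pairs with C4, and N3 pairs with C6. The product carries a five-membered ring with two neighbouring nitrogens. Starting from the carbon that bears the ester, this ring runs C6, N3, N8, C2, C4 and back to C6.

Every group stays where it was. The acetyl group remains on N3 and the methyl ester group on C6, so these two groups stand on neighbouring ring atoms. The methyl group remains on N8, which now has single bonds to N3, to C2 and to the methyl carbon. C2 and C4 are methylene groups of the ring, joined to each other. C6 is a stereocentre, drawn with one configuration, and it holds its hydrogen, the ester group, N3 and C4. The nitrogen-nitrogen bond is single on both sides. The formal charges on N3 and N8 are gone as drawn, and the product is neutral at every atom. The path runs through a transition state of endo shape, with the ester carbonyl group s-cis to the reacting C4-C6 double bond.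

How far a bond has come means the share that it has made of its change in Wiberg bond order between the path's two ends; energies are electronic, at B3LYP-D3(BJ)/def2-SVP, in the gas phase, counted from the complex of the two partners. 7.7 kcal/mol up to the saddle point, -33.8 kcal/mol from end to end of the path. At the saddle point C2-C4 measures 2.11 Å (bond order 0.41) and N3-C6 measures 2.41 Å (bond order 0.22). The 120 steps of its class, computed alike, have a median of 31% for how far the two forming bonds have come at the saddle point, and eight of ten lie between 27% and 34%; here it is 31% on the mean: this step lies inside that span. Cut in two at their median reaction energy, -37.5 kcal/mol, these steps part so: the more downhill half has its saddle points at a median of 31%, the other half at 32%: in this class the two halves do not part clearly; this step is of the less downhill half. From class to class: of the 87 classes computed alike, the third whose median reaction energies are the most downhill (-107.9 kcal/mol to -31.5 kcal/mol) has its classes' saddle points at a median of 27%, the middle third 39%, the third at the uphill end (-9.5 kcal/mol to +39.7 kcal/mol) 51%; this step's class, at -37.5 kcal/mol, is of the first third; for related steps textbooks know this direction, the more downhill the earlier the saddle point, as the Hammond postulate.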